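Take the groups on the reacting atoms as drawn in `C/[CH:3]=N/C[C:9](=O)[OH:5]>>C[C:3]1=NC[C:9]1=O.[OH2:5]`: C3 carries a methyl group, H3 and a double bond to nitrogen, while C9 is the carbon of a carboxylic acid group, with a doubly bonded oxygen, the hydroxyl oxygen O5 and a methylene neighbour. This step is classed by the bonds that change in it: a carbon-carbon bond forms, a hydrogen-oxygen bond forms, a carbon-hydrogen bond breaks and a carbon-oxygen bond breaks; the other members are steps that start from one molecule, taken from two public data sets and computed anew, that share this pattern. The sorting looks at the changing bonds and at which of them share an atom, at nothing beyond in the molecule; the members hold up to 10 non-hydrogen atoms. What links the two reacting carbons in the reactant? A chain of two atoms: the nitrogen and the methylene carbon lie between C3 and C9. Which bonds change? C3-H3 breaks and C9-O5 breaks. The hydrogen H3 goes over to O5, where O5-H3 is a new bond, and the two leave as a molecule of water, `[OH2:5]`. C9-C3 is the other new bond, and it joins the two carbons directly. At the saddle point the reacting atoms C3, H3, O5 and C9 form a ring of four atoms. What is new in the product `C[C:3]1=NC[C:9]1=O`? A ring of four atoms, made up of C3, the nitrogen, the methylene carbon and C9. C3 now bears C9 in place of H3, and C9 bears C3 in place of the hydroxyl group. The geometries come from B3LYP-D3(BJ)/def2-SVP; the barriers, electronic energies in the gas phase, count from the minimum at the reactant end of the path. From B3LYP/def2-SVP to B3LYP-D3(BJ)/def2-SVP this step's barrier goes from 85.3 kcal/mol to 84.6 kcal/mol: by -0.7 kcal/mol. Its class, 37 steps computed alike, has a median of -0.8 kcal/mol for that change, with eight of ten from -1.6 kcal/mol to -0.3 kcal/mol: this step lies inside that span. What carries over to a next step computed alike is the barrier at B3LYP/def2-SVP plus the class's median, with an allowance of 0.8 kcal/mol, as an estimate of the barrier at B3LYP-D3(BJ)/def2-SVP: it held in eight of ten or more of these steps. With nothing added this step's barriers at B3LYP/def2-SVP and at B3LYP-D3(BJ)/def2-SVP lie 0.7 kcal/mol apart; with the median added the sum reads 84.5 kcal/mol and misses by 0.1 kcal/mol: within the allowance. This step belongs to the 37 steps counted.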